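The groups on the reacting atoms can be read straight off the drawing: `N#C[S@:4](=O)[O:8][CH2:5][C:2]#[CH:9]>>N#C[S@@:4](=O)([CH:9]=[C:2]=[CH2:5])=[O:8]`. As drawn, from left to right, this step is a [2,3] rearrangement of a propargyl sulfinate to an allenyl sulfone. On the left, S4 carries a cyano group and a doubly bonded oxygen as well as O8, and O8 is tied through the methylene carbon C5 to the alkyne carbons C2 and C9, with one hydrogen on the end carbon C9. The product has two doubly bonded oxygens on S4, one of them O8, and an allene chain of C9, C2 and C5, tied to sulfur through C9 and ending in a methylene group at C5. C9-S4 forms and C5-O8 breaks. C2-C5 rises to a double bond, O8-S4 rises to a double bond, and C9-C2, a triple bond in the reactant, is a double bond in the product. At the saddle point the reacting atoms S4, O8, C5, C2 and C9 form a ring of five atoms. The geometries are those optimised in the gas phase, and a solvent model enters by single-point energies on them; all barriers rest on electronic energies from B3LYP-D3(BJ)/def2-SVP; every barrier is taken from the reactant at its lowest located minimum. For this step a barrier of 38.9 kcal/mol in the gas phase stands beside one of 36.9 kcal/mol in a conductor-like polarizable continuum model of acetonitrile: the change of medium shifts the barrier by -2.0 kcal/mol. Taking the 79 counted steps of the class together, eight of ten shifts lie from -3.1 kcal/mol to -1.3 kcal/mol, around a median of -1.9 kcal/mol; this step is one of the counted; it lies within that span. If a further step of this class is in question, the barrier in the gas phase less 1.9 kcal/mol serves as the estimate of the one in the conductor-like model of acetonitrile, in most cases within 1.2 kcal/mol, the farthest that the span runs from its median; the margin speaks of the shift alone and leaves open whether the continuum model is right; with 1.2 kcal/mol of margin on 1.9 kcal/mol, eight cases of ten share the sign of the shift, while its size runs from -3.1 kcal/mol to -1.3 kcal/mol. On the present step 38.9 kcal/mol less 1.9 kcal/mol comes out at 37.0 kcal/mol, while the conductor-like model of acetonitrile gives 36.9 kcal/mol, and that leaves 0.1 kcal/mol, inside the margin; with nothing taken off the gap would be 2.0 kcal/mol.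

How often such an estimate holds was counted on some computed cases of the class; for further cases it may hold less often.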